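What did the forecaster have in hand, and what was missing? It had the drawn structures, the list of bonds that change, the level and the medium. It had no energy, no distance and no bond order from any calculation. The whole step is `O=[C:8]=[CH:6]F.C[C:9]1=[CH:4]C1>>C[C@:9]12C[C@H:4]1[C@H:6](F)[C:8]2=O`. To fix the names: partner A is `O=[C:8]=[CH:6]F`, which bears C6 and C8, and partner B is `C[C:9]1=[CH:4]C1`, which bears C4 and C9. In partner A the carbon C8 stands between the carbonyl oxygen and C6, and C6 carries the fluorine. In partner B the atoms C9 and C4 share the double bond of a three-membered ring, and C9 bears the methyl group. The new bonds are C8-C9 and C6-C4, and with them a four-membered ketone ring is fused onto the small ring.

From that alone the forecaster reasoned toward four things. The forecaster thought that C8 would be the electrophilic centre of its molecule, and that the fluorine next door should sharpen this character. It reasoned that the small ring's double bond would be reactive and cheap to attack. The forecaster argued that the methyl group could steady positive charge on the alkene side while bonding develops. The forecaster therefore expected the link from C8 to the ring to be partly made at the saddle point, and it expected the other contact to stay long with hardly any bonding. The barrier from the complex was expected to be easier than for an ordinary alkene. The forecaster judged that a geometry still distant from the product should put the transition state on the early side.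

What has to be known to test this? The geometry of the saddle point comes to mind at once, bond by bond. Take the contact at the ketene's central carbon. The optimised structure has a C8-C9 distance of 1.80 Å at the transition state, set against a C8-C9 distance of 1.50 Å at the product end of the path. On this distance, the blind forecast of 2.05 Å for C8-C9 at the transition state was 0.25 Å too long.

How wide is the other gap? The same structure shows a C6-C4 distance of 2.78 Å, while the ring, once closed, has a C6-C4 distance of 1.53 Å at the product end of the path. The blind forecast of 2.55 Å for C6-C4 at the transition state was 0.23 Å too short.

Distances alone do not say how much bonding there is. For that a definition is needed: the charges are IAO charges and the bond orders are of Wiberg's kind, in the IAO basis, at B3LYP-D3(BJ)/def2-SVP. By that measure, the bond order of C8-C9 at the transition state, 0.51, is larger than that of C6-C4, 0.14. How does this translate into progress along each bond's own course? C8-C9 has covered 50% of the way to its product bond order at the transition state, and C6-C4 has covered 15% of the way to its product bond order. Does charge move between the two molecules at this point? In the calculation, partner A has taken up 0.28 e of charge at the transition state.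

Where, then, does the saddle point lie on the way from reactants to product? One more figure bears on it: the two forming bonds have made 32% of their change in bond order on average at the transition state. As to the position, the blind forecast that the transition state would be early holds: the transition state is early.

Last comes the height of the climb, and a number of that kind means nothing until its convention is fixed. Here energies are given in electronic energy at ωB97M-V/def2-TZVP//B3LYP-D3(BJ)/def2-SVP in the gas phase, unless something else is named, and a barrier is counted from the complex of the two partners. What does it cost to bring the two molecules into the shape of the saddle point, and what do they get back? In the breakdown, the 21.4 kcal/mol of electronic energy to distort partner A, the 9.3 kcal/mol of electronic energy to distort partner B and the electronic interaction energy of -27.8 kcal/mol between them add up to the barrier of 2.9 kcal/mol in electronic energy above the separated molecules at B3LYP-D3(BJ)/def2-SVP in the gas phase. That figure has its own starting point and its own level. What lies at the far end of the path? The computed profile has a reaction energy in electronic energy between the minima at the two ends of the path at ωB97M-V/def2-TZVP//B3LYP-D3(BJ)/def2-SVP in the gas phase that comes to -62.9 kcal/mol. The quantity that was asked for is the one from the complex, and the calculation finds a barrier of 12.7 kcal/mol in electronic energy above the complex of the two partners at ωB97M-V/def2-TZVP//B3LYP-D3(BJ)/def2-SVP in the gas phase. The blind forecast of 14.0 kcal/mol for the barrier in electronic energy above the complex of the two partners at ωB97M-V/def2-TZVP//B3LYP-D3(BJ)/def2-SVP in the gas phase was 1.3 kcal/mol too high, which counts as a hit.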